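Drawn reaction for the dimethylcarbamoyl member: `F/[CH:4]=[CH:2]/[CH:9]=[CH2:6].CN(C)C(=O)C[CH:5]=[O:1]>>CN(C)C(=O)C[C@@H:5]1[CH2:6][CH:9]=[CH:2][C@H:4](F)[O:1]1`. The diene `[CH2:6]=[CH:9]/[CH:2]=[CH:4]/F` carries fluorine on C4, and its other terminus, C6, is a plain methylene end. In the aldehyde `CN(C)C(=O)C[CH:5]=[O:1]`, C5 holds O1, one hydrogen and a methylene link, and that link bears the dimethylcarbamoyl group. The other member swaps only this group: its aldehyde is `O=CCc1ccoc1`, with a 3-furyl group on the same methylene link, and the diene stays as it was.

Two bonds form, C6-C5 and C4-O1, so a ring closes, and the product ring has six atoms, O1 among them. C5-O1, C6-C9 and C2-C4 each drop to a single bond, and C9-C2 rises to a double bond. The changed group stands on none of these atoms. One methylene separates it from C5.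

Open questions for me: what does a swap at that position do to the barrier? Do the two new bonds stand at the same stage in both members? What happens to the lengths and charges at the reacting atoms? Where does each step end?

Ground rules for the energies: the level is ωB97M-V/def2-TZVP//B3LYP-D3(BJ)/def2-SVP in the gas phase, the energies are given in electronic energy and a barrier is counted from the separated molecules, unless something else is named. Now the barrier itself: from the dimethylcarbamoyl member to the 3-furyl member the barrier in electronic energy above the separated molecules at ωB97M-V/def2-TZVP//B3LYP-D3(BJ)/def2-SVP in the gas phase goes up by 1.7 kcal/mol, from 19.4 kcal/mol to 21.1 kcal/mol.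

On to the transition states, where the charges are IAO charges and the bond orders are of Wiberg's kind, in the IAO basis, at B3LYP-D3(BJ)/def2-SVP. Placing them on the path, the transition state is early in both members. C5 is the reacting atom nearest the changed group. The bond to ask about next is C6-C5, and then its partner C4-O1. Which of the two has come further in each member? In the calculation, at the transition state of the dimethylcarbamoyl member, C4-O1 is less advanced than C6-C5. Turning to the other member, C6-C5 is further along than C4-O1 at the transition state of the 3-furyl member.

Now the distances and charges at the reacting atoms. The two members are about the same in the C6-C5 distance, the C4-O1 distance, the charge on C6, the charge on C4, the charge on C5 and the charge on O1, all at the transition state.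

As for where the step ends, the reaction energy in electronic energy between the separate, relaxed molecules of the two sides at ωB97M-V/def2-TZVP//B3LYP-D3(BJ)/def2-SVP in the gas phase for the 3-furyl member, -35.5 kcal/mol, is higher than that for the dimethylcarbamoyl member, -37.5 kcal/mol.

Back to the two barriers for a final look: the barrier in electronic energy above the separated molecules at B3LYP-D3(BJ)/def2-SVP in the gas phase for the dimethylcarbamoyl member, 12.6 kcal/mol, is lower than that for the 3-furyl member, 15.6 kcal/mol.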